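`[Pd+:3]<-1<-2(<-[P:1](c3ccccc3[P:2]1(C)C)(C)C)(<-[CH:4](C(OC)=O)=[CH2:5]2)[c:6]1c(cc2c(=O)c(cn(CC)c2c1)-c1oc2ccccc2n1)F`

The groups on Pd3 are where your answer begins: two phosphorus atoms, P1 and P2, the aryl carbon C6, and the alkene C4-C5, with a methyl ester on C4. Here is the step: `[Pd+:3]<-1<-2(<-[P:1](c3ccccc3[P:2]1(C)C)(C)C)(<-[CH:4](C(OC)=O)=[CH2:5]2)[c:6]1c(cc2c(=O)c(cn(CC)c2c1)-c1oc2ccccc2n1)F>>[Pd+:3]1<-2<-3(<-[cH]4c5c(c(c(cn5CC)-c5nc6c(o5)cccc6)=O)cc(F)[c:6]42[CH2:5][C@@H:4]1C(=O)OC)<-[P:2](c1c(cccc1)[P:1]3(C)C)(C)C`

What happens here is the shift of an aryl carbon from cationic palladium to a bound alkene. That is the short answer to your question, and the rest is detail. The neural network potential OrbMol v2 gave geometries and energies. In the starting complex Pd3 bears bis(dimethylphosphino)benzene. The aryl ring at C6 belongs to a quinolone with an ethyl group on its nitrogen, a benzoxazole on its pyridone ring and a fluorine on the carbon beside C6. In the drawing C6-C5 forms while Pd3-C5 breaks, Pd3-C6 loosens, C4-C5 drops from a double to a single bond and Pd3-C4 becomes a σ bond. The ester stays on C4 throughout, and the quinolone stays whole.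

What does the drawing leave open? Which atom lies opposite which on Pd3? On Pd3, C6 lies opposite P2 at the start and C4 opposite P1 at the end, and no rearranged form was calculated. How does the alkene sit at the outset? At the start the alkene already lies near the plane of the other ligands, and the cost of turning it from an upright form is not counted. What holds the ring at the finish? At the end the ring that moved is held side-on by Pd3, through C6 and a neighbouring carbon, drawn as two arrows. And what about the charge? The system is a cation with one charge, computed without a counterion.

Now take the shape, beginning with the atoms that join. At the outset C6-C5 is 2.66 Å, at the top 2.05 Å, at the finish 1.52 Å. C4-C5 moves from 1.36 Å through 1.42 Å at the top to 1.53 Å. Next, read the contacts of Pd3 with the carbons. At the outset Pd3-C6 is 2.07 Å, at the top 2.14 Å. Pd3-C5 is 2.36 Å at the outset, 2.36 Å at the top and 2.77 Å at the finish. Pd3-C4 is 2.14 Å at the top and 2.10 Å at the finish. Then turn to the phosphorus atoms. Pd3-P2 runs from 2.36 Å through 2.29 Å at the top to 2.24 Å. Pd3-P1 measures 2.29 Å at the top, against 2.26 Å at the outset and 2.36 Å at the finish.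

OrbMol v2 approximates ωB97M-V/def2-TZVPD; a small network taught at that level on like steps corrected the electronic energies. That leaves the energy profile, the last part of your answer. Counting starts at the first minimum, with gas-phase electronic energy. The step has a 9.0 kcal/mol barrier. A single initial conformer lies behind the barrier. Counted from the start, the final form is 21.8 kcal/mol lower.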